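`COc1ccc([C:1]2=[CH:9][S:7][C@@H:8]2C)cc1>>COc1ccc(/[C:1]([CH:9]=[S:7])=[CH:8]\C)cc1`

`CO[C:1]1=[CH:9][S:7][C@H:8]1C>>CO/[C:1]([CH:9]=[S:7])=[CH:8]\C`

The pair shown is made of two reactions of a single class: each time, from left to right as drawn, a four-electron ring opening of a 2H-thiete.

The 4-methoxyphenyl member and the methoxy member both have on the left-hand side a four-membered ring of three carbon atoms and one sulfur atom, with one double bond in the ring and a methyl group on the saturated ring carbon. By label, the ring consists of C1, C9, S7 and C8; C1 and C9 carry the ring double bond, and C8 carries the methyl group. The right-hand side of each reaction has an open chain in place of the four-membered ring. The S7-C8 bond breaks. S7-C9 rises to a double bond, and S7 is left bonded to C9 alone. C1-C8 rises to a double bond, and C9-C1 drops to a single bond. The one group that is changed stands on C1: the 4-methoxyphenyl member has a 4-methoxyphenyl group there, attached through a carbon atom of its benzene ring, and the methoxy member has a methoxy group, attached through its oxygen atom. On the left-hand side and on the right-hand side alike, this group sits directly on C1, an atom whose bonds change, and next to C8 and C9, which are also atoms whose bonds change.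

Right-hand side less left-hand side, taken between the reactant and the product, each at its lowest located minimum: that is either member's reaction energy; the reaction energies compared are electronic ones, for the gas phase; reaction energies are ranked with their signs, the more negative being the lower, and not ranked at 1.0 kcal/mol or less apart; reactants and products keep the structures optimised at B3LYP-D3(BJ)/def2-SVP, at whichever level their energy is computed.

For the reaction energy at B3LYP-D3(BJ)/def2-SVP the calculation returns -4.3 kcal/mol for the 4-methoxyphenyl member and -6.1 kcal/mol for the methoxy member: a difference of 1.8 kcal/mol, and the methoxy member lies lower.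

The 4-methoxyphenyl member has a reaction energy of -0.1 kcal/mol at ωB97M-V/def2-TZVP, the methoxy member one of 0.6 kcal/mol: too close to call, the difference being 0.7 kcal/mol.

On paper, the methoxy member's reaction forwards and the 4-methoxyphenyl member's backwards add up to an exchange, whose energy is the methoxy member's reaction energy less the 4-methoxyphenyl member's.

The step from B3LYP-D3(BJ)/def2-SVP to ωB97M-V/def2-TZVP changes the reaction energy of the 4-methoxyphenyl member by +4.2 kcal/mol and that of the methoxy member by +6.7 kcal/mol; the difference reads -1.8 kcal/mol at B3LYP-D3(BJ)/def2-SVP and +0.7 kcal/mol at ωB97M-V/def2-TZVP and so changes by 2.5 kcal/mol.

For 120 counted pairs from 97 reactions of the class, one reaction energy shifts by 6.0 kcal/mol and a pair's difference by 1.1 kcal/mol (median sizes); in eight pairs out of ten the difference changes by 1.8 kcal/mol at most; a lower member can be named at B3LYP-D3(BJ)/def2-SVP in 87 pairs: at ωB97M-V/def2-TZVP the same member is lower in 77, the other in none, and the call is too close in 10; the pairs counted for the class include this pair.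

If a pair is a new one of this class, carry the difference at B3LYP-D3(BJ)/def2-SVP over unchanged; eight times out of ten the difference at ωB97M-V/def2-TZVP lies within 1.8 kcal/mol of that; in 77 of the 87 ranked pairs the lower member stays the same; one reaction energy alone shifts by 6.0 kcal/mol in the median, at least double the 1.1 kcal/mol of a difference; the 1.8 kcal/mol reflects how the differences scatter, not how accurate either level is.

The rule, applied to this pair, misses by 2.5 kcal/mol, outside the 1.8 kcal/mol allowed; the methoxy member lies lower at B3LYP-D3(BJ)/def2-SVP, while at ωB97M-V/def2-TZVP no lower member can be named.

How often such an estimate holds was counted on some computed cases of the class; for further cases it may hold less often.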